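`CC(C)C[C:5]#[C:6][CH2:2][O:7][CH:1]=[CH2:8]`

One bond has to be made, C8-C5, and one has to be broken, O7-C2, in the step `CC(C)C[C:5]#[C:6][CH2:2][O:7][CH:1]=[CH2:8]>>CC(C)C[C:5]([CH2:8][CH:1]=[O:7])=[C:6]=[CH2:2]`. The step drawn here, read from left to right, is a propargyl Claisen-type [3,3]-sigmatropic rearrangement to an allene.

The reactant `[CH2:8]=[CH:1][O:7][CH2:2][C:6]#[C:5]CC(C)C` is an open-chain ether with two different carbon groups on O7. On one side stands a vinyl group: C1 bears one hydrogen and is double-bonded to C8, a methylene end with two hydrogens. On the other side stands a propargyl unit: C2 is a methylene carbon that joins O7 to C6, and C6 is triple-bonded to C5. C6 bears nothing beyond C2 and C5. C5 carries an isobutyl group, attached through that group's own methylene carbon. The two carbons that have to meet, C8 and C5, stand at the ends of the chain C8, C1, O7, C2, C6, C5.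

At the saddle point these reacting atoms form a ring of six atoms. In this one step C8-C5 forms and O7-C2 breaks, and four further bonds change their order: C1-O7 rises to a double bond, C8-C1 drops to a single bond, C2-C6 rises to a double bond, and C6-C5 drops to a double bond. The product `[CH2:2]=[C:6]=[C:5]([CH2:8][CH:1]=[O:7])CC(C)C` has a new aldehyde group, in which C1 keeps its hydrogen and O7 is now its carbonyl oxygen. It also has a new allene unit, C5, C6 and C2, with C2 as its methylene end. C5 now bears the isobutyl group and C8, and C8 links the allene unit to the aldehyde carbon C1.

Geometries from B3LYP-D3(BJ)/def2-SVP; on them electronic energies in the gas phase, barriers from the reactant at its lowest located minimum. From B3LYP-D3(BJ)/def2-SVP to B3LYP-D3(BJ)/def2-TZVP this step's barrier goes from 28.7 kcal/mol to 27.3 kcal/mol: by -1.4 kcal/mol. Over 112 steps of the class, computed alike, that change has a median of -1.1 kcal/mol; its middle eight tenths run from -1.8 kcal/mol to +0.3 kcal/mol: this step lies inside that span. A next step of this class computed alike: its barrier at B3LYP-D3(BJ)/def2-SVP plus the class's median, give or take 1.4 kcal/mol, is what to expect at B3LYP-D3(BJ)/def2-TZVP: it held in eight of ten or more of these steps. For this step the sum is 27.6 kcal/mol and the barrier at B3LYP-D3(BJ)/def2-TZVP 27.3 kcal/mol: 0.3 kcal/mol apart, within the allowance; without the median added the miss is 1.4 kcal/mol; this step is one of the 112 steps counted.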